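The trifluoroacetyl member: `C/[N:1]=[N+:2](\C)[N-:8]C(=O)C(F)(F)F.CO/[CH:4]=[CH:6]/C>>CO[C@H:4]1[N:8](C(=O)C(F)(F)F)[N:2](C)[N:1](C)[C@@H:6]1C`. The acetyl member: `CC(=O)[N-:8]/[N+:2](C)=[N:1]/C.CO/[CH:4]=[CH:6]/C>>CO[C@@H:4]1[N:8](C(C)=O)[N:2](C)[N:1](C)[C@H:6]1C`. The two reactions shown share their class: either one, taken from left to right as drawn, is a 1,3-dipolar cycloaddition of an azimine to an alkene.

The one change between the two structures is the group on N8: a trifluoroacetyl group in the trifluoroacetyl member, an acetyl group in the acetyl member. On the left-hand side of each reaction stand two molecules. One is the azimine, a chain of three nitrogens: N1 carries a methyl group and a double bond to N2; N2 carries a methyl group and the positive charge; N8 carries the negative charge and the changed group. The other is the alkene, with a methoxy group on C4 and a methyl group on C6, joined by the C6-C4 double bond. On the right-hand side stands one molecule with no formal charges, built on a five-membered ring of N1, N2, N8, C4 and C6. Two bonds form in both reactions, N1-C6 and N8-C4, and they close that ring. No bond breaks; N1-N2 drops to a single bond, and C6-C4 drops to a single bond. The changed group sits directly on N8, an atom whose bonds change, on both sides: on the left N8 holds it at the end of the chain, on the right N8 is a ring atom that holds it beside the new N8-C4 bond. The group's carbonyl carbon is the atom bonded to N8, and the three fluorines of the trifluoroacetyl group, or the three hydrogens of the acetyl group, stand on the carbon beyond it.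

Reactants and products keep the structures optimised at B3LYP-D3(BJ)/def2-SVP, at whichever level their energy is computed; what is compared throughout is the electronic reaction energy in the gas phase; two reaction energies within 1.0 kcal/mol of each other are too close to call; otherwise the more negative one is named as the lower; both reaction energies are defined alike: the difference between the separate, relaxed molecules of the two sides, with the left-hand side subtracted.

At M06-2X/def2-TZVP the trifluoroacetyl member shows a reaction energy of -44.8 kcal/mol, the acetyl member one of -51.4 kcal/mol; the difference comes to 6.6 kcal/mol, and the lower value belongs to the acetyl member.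

The trifluoroacetyl member has a reaction energy of -47.6 kcal/mol at ωB97M-V/def2-TZVP, the acetyl member one of -53.9 kcal/mol; the two differ by 6.3 kcal/mol, with the acetyl member the lower.

Subtracting the trifluoroacetyl member's reaction energy from the acetyl member's gives the energy of a formal exchange: the acetyl member's reaction forwards, the trifluoroacetyl member's backwards.

The step from M06-2X/def2-TZVP to ωB97M-V/def2-TZVP changes the reaction energy of the trifluoroacetyl member by -2.8 kcal/mol and that of the acetyl member by -2.5 kcal/mol; the difference reads -6.6 kcal/mol at M06-2X/def2-TZVP and -6.3 kcal/mol at ωB97M-V/def2-TZVP and so changes by 0.3 kcal/mol.

From 214 reactions of this class 289 pairs were formed and counted: one reaction energy shifts by 2.0 kcal/mol and a pair's difference by 0.4 kcal/mol (median sizes); in eight pairs out of ten the difference changes by 0.7 kcal/mol at most; for the 215 pairs that can be ranked at M06-2X/def2-TZVP, the ranking at ωB97M-V/def2-TZVP is the same in 208, reversed in none and too close to call in 7; that count includes this pair.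

In the case of one more pair from this class, take the difference at ωB97M-V/def2-TZVP to be its value at M06-2X/def2-TZVP: within 0.7 kcal/mol of that value eight times out of ten; the lower member stays the lower in 208 of 215 pairs that can be ranked; for a single reaction energy the median shift is 2.0 kcal/mol, two times the difference's 0.4 kcal/mol or more; the counts compare one setting with the other and give no verdict on either level.

This pair's own difference changes by 0.3 kcal/mol between the two settings, within the rule's 0.7 kcal/mol; at M06-2X/def2-TZVP as at ωB97M-V/def2-TZVP, the lower reaction energy belongs to the acetyl member.

How often such an estimate holds was counted on some computed cases of the class; for further cases it may hold less often.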